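`[CH2:7]=[N+:5]=[N-:3].CC(C)[C:1]#[CH:9]>>CC(C)[C:1]1=[CH:9][N:3]=[N:5][CH2:7]1`

`CC[CH:7]=[N+:5]=[N-:3].CC(C)[C:1]#[CH:9]>>CC[C@H:7]1[N:5]=[N:3][CH:9]=[C:1]1C(C)C`

The two reactions drawn here belong to one class: read from left to right, each is a 1,3-dipolar cycloaddition of a diazo compound to an alkyne.

The single change between the two structures lies on C7, the carbon end of the diazo compound: in the hydrogen member C7 carries two hydrogen atoms, in the ethyl member one hydrogen atom and an ethyl group. C7 gains a bond in the reaction, and the ethyl group stands directly on this reacting atom. In each diazo compound C7 is double-bonded to N5, which carries the positive formal charge, and N5 is double-bonded to the terminal N3, which carries the negative one. The partner is the same in both members: an alkyne with a terminal carbon, C9, bearing one hydrogen atom, and an internal carbon, C1, bearing an isopropyl group. Two bonds form in each reaction, C7-C1 and N3-C9. C1-C9 drops from a triple to a double bond, and C7-N5 drops to a single bond. Each product is a neutral five-membered ring of C1, C9, N3, N5 and C7, with the isopropyl group on C1. C7 is its one saturated ring atom: a methylene carbon in the hydrogen member's product, and in the ethyl member's product a stereocentre bearing the ethyl group, drawn as a single enantiomer.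

The barriers are given in electronic energy, in the gas phase; two barriers that lie 1.0 kcal/mol or less apart count as too close to call; a barrier means, for both members, the height above the separated molecules; each structure is the one optimised at B3LYP-D3(BJ)/def2-SVP, whatever the level of its energy.

The hydrogen member comes to a barrier of 19.7 kcal/mol at M06-2X/def2-TZVP, the ethyl member to one of 17.5 kcal/mol; the ethyl member's is the lower by 2.2 kcal/mol.

At ωB97M-V/def2-TZVP, the hydrogen member has a barrier of 18.3 kcal/mol and the ethyl member one of 15.8 kcal/mol: the ethyl member has the lower barrier, by 2.5 kcal/mol.

The change from M06-2X/def2-TZVP to ωB97M-V/def2-TZVP moves the hydrogen member's barrier by -1.4 kcal/mol and the ethyl member's by -1.7 kcal/mol; the gap, the ethyl member's barrier less the hydrogen member's, goes from -2.2 kcal/mol to -2.5 kcal/mol: a move of 0.3 kcal/mol.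

Over 329 counted pairs, made of 315 reactions of this class, barriers move by 1.7 kcal/mol in the median, gaps by 0.2 kcal/mol, each taken without its sign; in eight of ten pairs the gap moves by 0.5 kcal/mol at most; the order that is called at M06-2X/def2-TZVP, in 252 pairs, stands at ωB97M-V/def2-TZVP in 239, is turned round in none and is too close to call in 13; this pair is one of those counted.

For a further pair of this class, the estimate of the gap at ωB97M-V/def2-TZVP is the gap at M06-2X/def2-TZVP, to within 0.5 kcal/mol in eight cases of ten; a single barrier is another matter: its median move, 1.7 kcal/mol, is at least twice the gap's, 0.2 kcal/mol; how true either level is lies outside these numbers.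

The gap of this pair moves by 0.3 kcal/mol, which lies within the 0.5 kcal/mol that covers eight cases of ten; the ethyl member has the lower barrier at M06-2X/def2-TZVP and at ωB97M-V/def2-TZVP alike: the order holds.

How often such an estimate holds was counted on some computed cases of the class; for further cases it may hold less often.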